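The first thought on seeing the structures: a bare dipole with no substituents should react readily with almost any alkene. The drawing behind that thought is this: `[CH2:5]=[NH+:2][CH2-:1].CCO[C:9](C)=[CH2:3]>>CCO[C@:9]1(C)[CH2:1][NH:2][CH2:5][CH2:3]1`. As drawn, from left to right, this step is a 1,3-dipolar cycloaddition of an azomethine ylide to an alkene. Partner A is `[CH2:5]=[NH+:2][CH2-:1]`, which bears C1, N2 and C5, and partner B is `[CH2:3]=[C:9](C)OCC`, which bears C3 and C9.

The drawing can be read atom by atom. N2 stands between C1 and C5 and carries the formal plus charge, C1 carries the formal minus charge, and C5 is joined to N2 by a double bond. C3 is a plain methylene end, double bonded to C9, and C9 bears the ethoxy group and a methyl group. Two bonds must form, C5-C3 and C1-C9, and they close a five-membered ring that holds N2. On the way, C5-N2 drops to a single bond and C3-C9 drops to a single bond.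

The forecaster reasoned that the ethoxy and methyl groups push electron density into the double bond. That push should raise the barrier somewhat. The reactivity of the dipole should still keep the climb within easy reach. The forecaster expected the open methylene end C3 to be the site of first contact. It reasoned that bonding at C9 would lag because that carbon bears two groups and extra electron density from oxygen, though the second reason is probably mistaken, since in an enol ether that extra density goes to the far carbon, C3. The forecaster expected C5-C3 to be clearly the shorter of the two forming bonds at the saddle point. It expected C1-C9 to stay long there. The forecaster argued that a reactive dipole and a strongly exothermic reaction should give a transition state close to the reactants, with both bonds still long.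

What stands at the top of the path in the calculation? The reacting atoms form a ring of five atoms in an endo transition state. Endo and exo go by the alkene's methyl group here, and not by its ether group. The optimised saddle point has a single imaginary frequency of 398i cm-1, and the path has a single stage.

Now the bond at the methylene end. The optimised structure has C5-C3 at 2.43 Å at the transition state. The forecast of 2.15 Å for C5-C3 proved 0.28 Å too short. On the other side of the forming ring stands C1-C9 at 2.39 Å. The forecast of 2.50 Å for C1-C9 proved 0.11 Å too long, which counts as a hit. The ring in the product has C5-C3 at 1.54 Å at the product end of the path and C1-C9 at 1.57 Å. Next comes the motion across the saddle point. C5-C3 makes up 49% of the stretching of the two forming bonds in the imaginary mode, and C1-C9 makes up 51% of the stretching of the two forming bonds in the imaginary mode.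

How far have the bonds come? The charges are IAO charges and the bond orders are of Wiberg's kind, in the IAO basis, at B3LYP-D3(BJ)/def2-SVP. The saddle point carries a bond order of 0.29 for C5-C3 at the transition state and a bond order of 0.27 for C1-C9. Inside the partners the calculation has a bond order of 1.33 for C5-N2, a bond order of 1.55 for C3-C9 and a bond order of 1.31 for N2-C1. The two forming bonds have made 29% of their change in bond order on average. The blind forecast that the transition state would be early holds: the saddle point is early. At the transition state, C5-C3 and C1-C9 are about equally far along, and along the path C5-C3 and C1-C9 change together.

Charge moves between the molecules as well. Partner A has given up 0.10 e of charge at the transition state, and partner B has taken up 0.10 e of charge at the transition state. Look at the two carbons of the dipole that take on the new bonds. For the first of them the computed values are -0.38 e on C5 at the reactant end of the path and -0.28 e on C5 at the transition state. The other end has -0.39 e on C1 at the reactant end of the path and -0.30 e on C1 at the transition state. As for the frontier orbitals of the separate molecules, the gap from the HOMO of partner B to the LUMO of partner A at B3LYP-D3(BJ)/def2-SVP, 6.2 eV, is larger than the gap from the HOMO of partner A to the LUMO of partner B at B3LYP-D3(BJ)/def2-SVP, 5.4 eV.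

Now to the energies: unless something else is named, an energy here is an electronic energy at ωB97M-V/def2-TZVP on geometries from B3LYP-D3(BJ)/def2-SVP in the gas phase and a barrier is counted from the complex of the two partners. What does it cost to bring the partners into the shape of the saddle point? The 8.5 kcal/mol of electronic energy to distort partner A, the 7.9 kcal/mol of electronic energy to distort partner B and the electronic interaction energy of -11.6 kcal/mol between them add up to the barrier of 4.8 kcal/mol in electronic energy above the separated molecules at B3LYP-D3(BJ)/def2-SVP in the gas phase. Across the whole step the calculation has a reaction energy of -61.5 kcal/mol in electronic energy between the minima at the two ends of the path at ωB97M-V/def2-TZVP//B3LYP-D3(BJ)/def2-SVP in the gas phase. Last comes a barrier that comes to 11.7 kcal/mol in electronic energy above the complex of the two partners at ωB97M-V/def2-TZVP//B3LYP-D3(BJ)/def2-SVP in the gas phase. The blind forecast of 10.0 kcal/mol for the barrier in electronic energy above the complex of the two partners at ωB97M-V/def2-TZVP//B3LYP-D3(BJ)/def2-SVP in the gas phase proved 1.7 kcal/mol too low, which counts as a hit.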